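Which groups sit on the reacting atoms of `C/[CH:9]=[N+:4](/C)[O-:7].COC(=O)C[C:3](C)=[CH2:2]>>COC(=O)C[C@:3]1(C)[C@@H:9](C)[N:4](C)[O:7][CH2:2]1`? C9 carries a methyl group and a hydrogen and is doubly bonded to N4. N4 carries a second methyl group and O7, with a formal positive charge on N4 and a formal negative charge on O7. On the alkene, C3 carries a methyl group and a methylene that leads to the ester group, while C2 is the methylene end.

Which bonds change? C9-C3 and O7-C2 are new bonds, C9-N4 drops to a single bond, and C3-C2 drops to a single bond. The product holds a ring of five atoms. The step drawn here, read from left to right, is a 1,3-dipolar cycloaddition of a nitrone to an alkene. The transition state has the exo shape.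

How high is its saddle point, and what does that number depend on? Unless something else is named, barriers are counted from the separated molecules and given in electronic energy, in the gas phase, at ωB97M-V/def2-TZVP//B3LYP-D3(BJ)/def2-SVP. The step faces a 19.1 kcal/mol barrier above the separated molecules, in electronic energy at ωB97M-V/def2-TZVP//B3LYP-D3(BJ)/def2-SVP in the gas phase.

Is that the sole starting point? The two partners also form a complex, a minimum at the reactant end of the path. That minimum brings a 25.8 kcal/mol barrier above the complex of the two partners, in electronic energy at ωB97M-V/def2-TZVP//B3LYP-D3(BJ)/def2-SVP in the gas phase.

How far apart do the two zeros lie at the level of the geometries? Counted from the complex of the two partners the barrier in electronic energy at B3LYP-D3(BJ)/def2-SVP in the gas phase is 9.1 kcal/mol higher than counted from the separated molecules. One caution: in a basis of this size each partner borrows the other's basis functions once the two are close, which lowers the complex and the transition state by a few kcal/mol against the separated molecules (basis-set superposition).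

The geometries can now stay fixed while the energy is taken again. What does each level give for the same saddle point? In the calculation, the barrier in electronic energy above the separated molecules in the gas phase, always with the saddle point and the minima on both sides as optimised at B3LYP-D3(BJ)/def2-SVP, comes to 12.3 kcal/mol at B3LYP-D3(BJ)/def2-SVP, 13.4 kcal/mol at M06-2X/6-31G(d), 14.7 kcal/mol at ωB97X-D/def2-SVP, 21.3 kcal/mol at ωB97X-D/def2-TZVP and 19.1 kcal/mol at ωB97M-V/def2-TZVP.

Three of these levels can be set against the geometry's own level, one at a time. In electronic energy in the gas phase, the change from B3LYP-D3(BJ)/def2-SVP to M06-2X/6-31G(d)//B3LYP-D3(BJ)/def2-SVP raises the barrier, counted from the separated molecules, by 1.1 kcal/mol. Next, in electronic energy in the gas phase, the change from B3LYP-D3(BJ)/def2-SVP to ωB97X-D/def2-SVP//B3LYP-D3(BJ)/def2-SVP raises the barrier, counted from the separated molecules, by 2.4 kcal/mol. And for the last of the three, in electronic energy in the gas phase, the change from B3LYP-D3(BJ)/def2-SVP to ωB97X-D/def2-TZVP//B3LYP-D3(BJ)/def2-SVP raises the barrier, counted from the separated molecules, by 9.0 kcal/mol.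

What happens once a continuum surrounds the molecules? The barrier, counted from the separated molecules, rises by 4.5 kcal/mol on the way from the gas phase into a conductor-like polarizable continuum model of acetonitrile, at B3LYP-D3(BJ)/def2-SVP, in electronic energy, and the barrier, counted from the separated molecules, rises by 4.2 kcal/mol on the way from the gas phase into the SMD (solvation model based on density) continuum model of acetonitrile, at B3LYP-D3(BJ)/def2-SVP, in electronic energy. Next, the barrier, counted from the separated molecules, rises by 2.4 kcal/mol on the way from the gas phase into a conductor-like polarizable continuum model of toluene, at B3LYP-D3(BJ)/def2-SVP, in electronic energy, and the barrier, counted from the separated molecules, rises by 2.9 kcal/mol on the way from the gas phase into the SMD (solvation model based on density) continuum model of toluene, at B3LYP-D3(BJ)/def2-SVP, in electronic energy.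

Where does the step lead? The step has a reaction energy of -16.7 kcal/mol between the minima at the two ends of the path, in electronic energy at B3LYP-D3(BJ)/def2-SVP in the gas phase. The path shows a reaction energy of -21.8 kcal/mol between the minima at the two ends of the path, in electronic energy at ωB97M-V/def2-TZVP//B3LYP-D3(BJ)/def2-SVP in the gas phase.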